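The difluoromethyl member is drawn as `CS[C:1](=[S:3])[O:9][c:4]1ccccc1C(F)F>>CS[C:1]([S:3][c:4]1ccccc1C(F)F)=[O:9]`, and the methoxy member is drawn as `COc1cccc[c:4]1[O:9][C:1](SC)=[S:3]>>COc1cccc[c:4]1[S:3][C:1](SC)=[O:9]`. Taken from left to right as drawn, each of the two reactions is a 1,3 shift of an aryl group from oxygen to sulfur in O-aryl thiono compounds.

One ring substituent separates the two members: a difluoromethyl group in the difluoromethyl member, a methoxy group in the methoxy member. Each reaction has one molecule on its left-hand side and one on its right-hand side, and the account of the bonds serves for both. On the left-hand side, C1 bears a methylsulfanyl group, is double-bonded to S3 and single-bonded to O9, and O9 links C1 to the aromatic ring at C4. On the right-hand side, S3 links C1 to the ring at C4, and O9 is a terminal oxygen double-bonded to C1. The right-hand side has the new bond C4-S3, and C4-O9 is lost. O9-C1 rises to a double bond, and C1-S3 drops to a single bond. On both sides of both reactions, the changed group stands on the ring carbon next to C4, one ring bond from the atom whose partner changes from O9 to S3. The difluoromethyl group is attached to that ring carbon through its own carbon, the methoxy group through its own oxygen, an atom distinct from O9.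

The four numbers rest on the structures optimised at B3LYP-D3(BJ)/def2-SVP; one definition serves both members: right-hand side less left-hand side, taken between the reactant and the product, each at its lowest located minimum; what is compared throughout is the electronic reaction energy in the gas phase; a difference of 1.0 kcal/mol or less is too close to call; above that, the lower reaction energy is the more negative or less positive one. At M06-2X/def2-TZVP, -12.4 kcal/mol is computed as the reaction energy of the difluoromethyl member, -13.7 kcal/mol as that of the methoxy member; the methoxy member's reaction energy is the lower of the two, by 1.3 kcal/mol. At ωB97M-V/def2-TZVP the difluoromethyl member shows a reaction energy of -13.8 kcal/mol, the methoxy member one of -15.3 kcal/mol, so that the methoxy member lies 1.5 kcal/mol lower. Subtracting the difluoromethyl member's reaction energy from the methoxy member's gives the energy of a formal exchange: the methoxy member's reaction forwards, the difluoromethyl member's backwards. The shifts from M06-2X/def2-TZVP to ωB97M-V/def2-TZVP are -1.4 kcal/mol (the difluoromethyl member) and -1.6 kcal/mol (the methoxy member): the difference goes from -1.3 kcal/mol to -1.5 kcal/mol, a change of 0.2 kcal/mol. Within the class (160 counted pairs from 145 reactions), one reaction energy shifts by 1.3 kcal/mol and a pair's difference by 0.1 kcal/mol (median sizes); in eight pairs out of ten the difference changes by 0.2 kcal/mol at most; of 52 pairs with a lower member at M06-2X/def2-TZVP, that member is still the lower at ωB97M-V/def2-TZVP in 50, the other one in none, and the call is too close in 2; this pair was itself counted for the class. For one more pair from the class, no correction is applied: the difference at M06-2X/def2-TZVP is taken over at ωB97M-V/def2-TZVP, and eight times out of ten that misses by 0.2 kcal/mol or less; of the 52 ranked pairs the ranking survives in 50; one reaction energy alone shifts by 1.3 kcal/mol in the median, at least double the 0.1 kcal/mol of a difference; the counts compare one setting with the other and give no verdict on either level. Carried over unchanged, this pair's difference would be off by 0.2 kcal/mol, within the 0.2 kcal/mol allowed; at M06-2X/def2-TZVP as at ωB97M-V/def2-TZVP, the lower reaction energy belongs to the methoxy member.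

How often such an estimate holds was counted on some computed cases of the class; for further cases it may hold less often.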